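Bonds to make and bonds to change, reading `CC(=O)c1ccc(/[CH:2]=[S+:7]/[O-:8])cc1.CC(=O)[C:6]#[CH:4]>>CC(=O)c1ccc([C@@H:2]2[S:7][O:8][C:6](C(C)=O)=[CH:4]2)cc1`: C2-C4 forms and O8-C6 forms. C2-S7 drops to a single bond and C4-C6 drops to a double bond. S7 is bonded to O8 on both sides of the arrow. On the left, C2 carries the aryl ring with its acetyl group, and S7 and O8 hold the formal charges. In the alkyne, C6 carries the other acetyl group and C4 is the terminal carbon with its hydrogen. The product ring as drawn runs C2, S7, O8, C6, C4 and back to C2, five atoms, with the formal charges gone.

As drawn, from left to right, this step is a 1,3-dipolar cycloaddition of a sulfine (a thiocarbonyl oxide) to an alkyne.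

At the saddle point the reacting atoms form a ring of five atoms. That saddle point and the minima on both sides were optimised at B3LYP-D3(BJ)/def2-SVP, and every other level here is a single point on those geometries. Open questions for my later self: how high does the saddle point lie at each level, how far apart do the levels put it, and what does the reaction energy come to at each?

The level is B3LYP-D3(BJ)/def2-SVP in the gas phase and the energies are given in electronic energy, unless something else is named; a barrier is counted from the separated molecules.

Shifts go ahead of the barriers themselves. Two of the levels swap only the basis set. For the first swap, set against B3LYP-D3(BJ)/def2-SVP, B3LYP-D3(BJ)/6-31G(d)//B3LYP-D3(BJ)/def2-SVP moves the barrier, counted from the separated molecules, by 0.4 kcal/mol, which counts as about the same, both in electronic energy in the gas phase. For the second swap, set against B3LYP-D3(BJ)/def2-SVP, B3LYP-D3(BJ)/def2-TZVP//B3LYP-D3(BJ)/def2-SVP raises the barrier, counted from the separated molecules, by 7.2 kcal/mol, both in electronic energy in the gas phase. Now a change of functional, with the basis set of the first swap kept: set against B3LYP-D3(BJ)/def2-SVP, M06-2X/6-31G(d)//B3LYP-D3(BJ)/def2-SVP raises the barrier, counted from the separated molecules, by 3.2 kcal/mol, both in electronic energy in the gas phase. Two levels remain, each with another functional on the basis set of the second swap. Taking the first of them, set against B3LYP-D3(BJ)/def2-SVP, ωB97M-V/def2-TZVP//B3LYP-D3(BJ)/def2-SVP raises the barrier, counted from the separated molecules, by 9.5 kcal/mol, both in electronic energy in the gas phase. Taking the other, set against B3LYP-D3(BJ)/def2-SVP, ωB97X-D/def2-TZVP//B3LYP-D3(BJ)/def2-SVP raises the barrier, counted from the separated molecules, by 11.8 kcal/mol, both in electronic energy in the gas phase.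

Now the barriers themselves, in the same order of levels, opening with the geometry's own. The barrier in electronic energy above the separated molecules in the gas phase, always with the saddle point and the minima on both sides as optimised at B3LYP-D3(BJ)/def2-SVP, comes to 6.0 kcal/mol at B3LYP-D3(BJ)/def2-SVP, 5.6 kcal/mol at B3LYP-D3(BJ)/6-31G(d), 13.1 kcal/mol at B3LYP-D3(BJ)/def2-TZVP, 9.1 kcal/mol at M06-2X/6-31G(d), 15.5 kcal/mol at ωB97M-V/def2-TZVP and 17.7 kcal/mol at ωB97X-D/def2-TZVP.

Now the reaction energies, in that order again. From the two reactants to the ring, the step comes out with a -66.1 kcal/mol reaction energy in electronic energy between the separate, relaxed molecules of the two sides at B3LYP-D3(BJ)/def2-SVP in the gas phase. The two basis set swaps have a -64.4 kcal/mol reaction energy in electronic energy between the separate, relaxed molecules of the two sides at B3LYP-D3(BJ)/6-31G(d)//B3LYP-D3(BJ)/def2-SVP in the gas phase and a -47.3 kcal/mol reaction energy in electronic energy between the separate, relaxed molecules of the two sides at B3LYP-D3(BJ)/def2-TZVP//B3LYP-D3(BJ)/def2-SVP in the gas phase. The change of functional brings a -71.0 kcal/mol reaction energy in electronic energy between the separate, relaxed molecules of the two sides at M06-2X/6-31G(d)//B3LYP-D3(BJ)/def2-SVP in the gas phase. The remaining pair of levels has a -55.7 kcal/mol reaction energy in electronic energy between the separate, relaxed molecules of the two sides at ωB97M-V/def2-TZVP//B3LYP-D3(BJ)/def2-SVP in the gas phase and a -53.1 kcal/mol reaction energy in electronic energy between the separate, relaxed molecules of the two sides at ωB97X-D/def2-TZVP//B3LYP-D3(BJ)/def2-SVP in the gas phase.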